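The molecule `C[C:7](C)=[S+:8][O-:2]` is a chain of three atoms, C7, S8 and O2, with two methyl groups on C7. S8 is drawn with a formal positive charge and a double bond to C7, and O2 is drawn with a formal negative charge and a single bond to S8. The two ends of this chain are unlike: C7 holds two methyl groups, and O2 holds no substituent at all. The molecule `C[C:3]#[C:6]C1CCC1` has a triple bond between C3 and C6. C3 bears a methyl group, and C6 bears a cyclobutyl group, a saturated ring of four carbons.

When the two molecules meet, the ends of the chain add across the triple bond. C7 and O2 each take one alkyne carbon, and a five-membered ring closes from C7, S8, O2 and the two alkyne carbons. Two bonds form in each case, and C7-S8 drops to a single bond. The former alkyne carbons stay joined by a double bond in the ring, with the methyl group on one of its carbons and the cyclobutyl group on the other. The alkyne has two different ends, and two orientations exist.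

Path 1 is `C[C:7](C)=[S+:8][O-:2].C[C:3]#[C:6]C1CCC1>>C[C:7]1(C)[S:8][O:2][C:6](C2CCC2)=[C:3]1C`: C7-C3 forms and O2-C6 forms. The cyclobutyl-bearing carbon is then bonded to oxygen, and the methyl-bearing carbon is bonded to C7. Path 2 is `C[C:7](C)=[S+:8][O-:2].C[C:3]#[C:6]C1CCC1>>C[C:7]1(C)[S:8][O:2][C:3](C)=[C:6]1C1CCC1`: C7-C6 forms and O2-C3 forms. Here the cyclobutyl-bearing carbon stands directly beside C7 with its two methyl groups, and the methyl-bearing carbon is bonded to O2. The two products have the same ring atoms and differ only in this placement.

The forecaster reasoned that the two alkyl groups would polarise the triple bond only weakly. The forecaster thought that the alkyne carbons would then be nearly equivalent in electronic terms. The forecaster judged that the bond to C7 would be the demanding one, and that the small oxygen end would tolerate a neighbouring cyclobutyl group. On path 1 the two methyl groups of C7 and the cyclobutyl ring should stay apart. On path 2 the approach of C7 to C6 should bring them close and twist the transition state. The forecaster expected that path 1 would have the lower barrier.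

Unless something else is named, an energy here is an electronic energy at ωB97M-V/def2-TZVP on geometries from B3LYP-D3(BJ)/def2-SVP in the gas phase, and a barrier is counted from the separated molecules. The blind forecast that path 1 would have the lower barrier does not hold: the barrier in electronic energy above the separated molecules at ωB97M-V/def2-TZVP//B3LYP-D3(BJ)/def2-SVP in the gas phase on path 1, 24.7 kcal/mol, and that on path 2, 24.5 kcal/mol, are about the same.

Each path passes through a transition state in which the reacting atoms form a ring of five atoms. Taking C7 to the methyl-bearing carbon and O2 to the cyclobutyl-bearing carbon, the optimised structure has 2.24 Å for C7-C3 and 2.18 Å for O2-C6 at the transition state of path 1. The opposite orientation, with C7 at the cyclobutyl-bearing carbon and O2 at the methyl-bearing carbon, has 2.25 Å for C7-C6 and 2.16 Å for O2-C3 at the transition state of path 2.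

Set side by side in energy, the barrier in electronic energy above the separated molecules at ωB97M-V/def2-TZVP//B3LYP-D3(BJ)/def2-SVP in the gas phase of path 2 and that of path 1 lie 0.2 kcal/mol apart, which counts as about the same. Path 2 and path 1 lie too close to name a winner.

What can still be compared is the state of the bonds at each saddle point. The bond orders are of Wiberg's kind, in the IAO basis, at B3LYP-D3(BJ)/def2-SVP. The transition state is early in both paths. Across the two forming bonds of each path, the two paths are about the same in the mean share of their change in bond order that the two forming bonds have made and the synchronicity, all at the transition state.

The paths part in their products. The ring of path 1 has O2 on C6 and C7 on C3, and the ring of path 2 has O2 on C3 and C7 on C6. For these two rings, the reaction energy in electronic energy between the separate, relaxed molecules of the two sides at ωB97M-V/def2-TZVP//B3LYP-D3(BJ)/def2-SVP in the gas phase on path 2, -44.4 kcal/mol, is higher than that on path 1, -46.7 kcal/mol.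

The same two saddle points also have a second pair of barriers. The barrier in electronic energy above the separated molecules at B3LYP-D3(BJ)/def2-SVP in the gas phase on path 1, 14.8 kcal/mol, and that on path 2, 14.9 kcal/mol, are about the same.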